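`COc1ccc(/[N:7]=[CH:5]/[CH:2]=[C:9](C)[CH3:4])cc1>>COc1ccc([NH:7]/[CH:5]=[CH:2]\[C:9](C)=[CH2:4])cc1`

`C[C:9]([CH3:4])=[CH:2]/[CH:5]=[N:7]/c1ccc(C(F)(F)F)cc1>>C[C:9](=[CH2:4])/[CH:2]=[CH:5]\[NH:7]c1ccc(C(F)(F)F)cc1`

The pair shown is made of two reactions of a single class: from left to right as drawn, a [1,5] sigmatropic shift of hydrogen from a methyl group, cis to the imine carbon and facing the lone pair of nitrogen, to the nitrogen of a 1-azadiene, giving a dienamine each time.

The single change between the two reactions lies in the group on N7: the 4-methoxyphenyl member carries a 4-methoxyphenyl group there, and the 4-(trifluoromethyl)phenyl member carries a 4-(trifluoromethyl)phenyl group. On the left-hand side of each reaction stands an azadiene. N7 is double-bonded to C5, C5 is joined by a single bond to C2, C2 is double-bonded to C9, and C9 carries two methyl groups, one of which is C4, with H4 among its hydrogens. On the right-hand side stands a dienamine, an isomer of the left-hand structure, in which N7 bears the former H4 and C4 is a methylene end. In both reactions the H4-N7 bond forms and the H4-C4 bond breaks. C4-C9 rises to a double bond, C2-C5 rises to a double bond, C9-C2 drops to a single bond and C5-N7 drops to a single bond. On both sides of each reaction the aryl ring is bonded directly to N7, an atom whose bonds change. The methoxy group of the one member and the trifluoromethyl group of the other stand further off, at the ring position opposite the carbon bonded to N7.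

The four reaction energies are electronic energies, computed for the gas phase; for both members the reaction energy is taken between the reactant and the product, each at its lowest located minimum, right-hand side less left-hand side; at neither level is a structure relaxed again: reactants and products stand as optimised at B3LYP-D3(BJ)/def2-SVP; lower means more negative or less positive, and a lower member is named only where the two differ by more than 1.0 kcal/mol. At B3LYP-D3(BJ)/def2-SVP, 2.7 kcal/mol is computed as the reaction energy of the 4-methoxyphenyl member, 1.2 kcal/mol as that of the 4-(trifluoromethyl)phenyl member; the two differ by 1.5 kcal/mol, with the 4-(trifluoromethyl)phenyl member the lower. At B3LYP-D3(BJ)/def2-TZVP the reaction energy of the 4-methoxyphenyl member is 2.8 kcal/mol and that of the 4-(trifluoromethyl)phenyl member 1.4 kcal/mol, so that the 4-(trifluoromethyl)phenyl member lies 1.4 kcal/mol lower. On paper, the 4-(trifluoromethyl)phenyl member's reaction forwards and the 4-methoxyphenyl member's backwards add up to an exchange, whose energy is the 4-(trifluoromethyl)phenyl member's reaction energy less the 4-methoxyphenyl member's. Between B3LYP-D3(BJ)/def2-SVP and B3LYP-D3(BJ)/def2-TZVP the shifts in reaction energy are +0.1 kcal/mol for the 4-methoxyphenyl member, +0.2 kcal/mol for the 4-(trifluoromethyl)phenyl member; with its sign, the difference is -1.5 kcal/mol before and -1.4 kcal/mol after the change, 0.1 kcal/mol apart. In this class, where 57 pairs of 46 reactions are counted, the median shift of a reaction energy is 0.3 kcal/mol in size, the median change of a difference 0.2 kcal/mol; eight in ten differences change by 0.8 kcal/mol or less; ranking is possible at B3LYP-D3(BJ)/def2-SVP for 50 pairs: at B3LYP-D3(BJ)/def2-TZVP the ranking comes out the same in 46, opposite in none, too close to call in 4; that count includes this pair. On a further pair from this class, carry the difference at B3LYP-D3(BJ)/def2-SVP over unchanged; eight times out of ten the difference at B3LYP-D3(BJ)/def2-TZVP lies within 0.8 kcal/mol of that; the lower member stays the lower in 46 of 50 pairs that can be ranked; one reaction energy alone shifts by 0.3 kcal/mol in the median, more than the 0.2 kcal/mol of a difference but short of double; the accuracy of either level is not what these counts test. In this pair the difference changes by 0.1 kcal/mol, within the rule's 0.8 kcal/mol; at B3LYP-D3(BJ)/def2-SVP as at B3LYP-D3(BJ)/def2-TZVP, the lower reaction energy belongs to the 4-(trifluoromethyl)phenyl member.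

How often such an estimate holds was counted on some computed cases of the class; for further cases it may hold less often.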